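In `C[C@@H:6]1[C:4](=O)[CH:8]=[C:3]1C1CC1>>C/[CH:6]=[C:3](\C1CC1)[CH:8]=[C:4]=O`, the bond that has to be broken is C4-C6, and no pair of atoms that stand apart in the reactant has to be joined. The step drawn here, read from left to right, is an electrocyclic ring opening of a cyclobutenone to a vinylketene. The reactant carries a ketone and one carbon-carbon double bond in a four-membered ring. C4 is the carbonyl carbon of that ring, and C8-C3 is its double bond. C6 is a stereocentre bearing a methyl group and one hydrogen, and C3 bears a cyclopropyl group. With C4-C6 broken, the four carbons of the ring form an open chain, and the product ends in the ketene carbon C4 and its oxygen. C4-C8 rises to a double bond, C3-C6 rises to a double bond, and C8-C3 drops to a single bond. In the product, C6 is an alkene carbon and is no longer a stereocentre. The C3-C6 double bond is drawn with the methyl group on C6 trans to C8 and cis to the cyclopropyl group on C3. The level is B3LYP-D3(BJ)/def2-SVP in the gas phase, for geometries and harmonic frequencies too; each reaction energy is the difference between the reactant and the product, each at its lowest located minimum: what the product side has, less what the reactant side has; throughout this class one molecule becomes another. This step has an electronic reaction energy of 0.8 kcal/mol; with zero-point energy it stands at -0.5 kcal/mol: a correction of -1.3 kcal/mol. Every vibration keeps some energy even at absolute zero, its zero-point energy; no molecule is gained or lost here, so the correction reflects stiffer or softer vibrations, not more or fewer of them. Taking every class together, over 14,077 computed steps in which one molecule becomes another, none larger than 26 non-hydrogen atoms, the corrections have their median at 0.0 kcal/mol; -0.9 kcal/mol to +1.8 kcal/mol holds four in five; where no class is known, nothing is added to the electronic reaction energy; keep a margin of 1.8 kcal/mol. Narrowed to this class (919 counted steps) the median correction is -1.0 kcal/mol and four in five fall between -1.3 kcal/mol and -0.6 kcal/mol; the step told here stands at the lower end of that range. The class's rule gives a further step's reaction energy with zero-point energy as its electronic reaction energy less 1.0 kcal/mol, give or take 0.4 kcal/mol, that range's farthest reach from its median; what the margin covers is the correction's spread, not the error of a reaction energy. Worked on this step, the rule by the count of molecules keeps 0.8 kcal/mol; computed: -0.5 kcal/mol; 1.3 kcal/mol apart, inside the count's margin of 1.8 kcal/mol. With the class known, 0.8 kcal/mol less 1.0 kcal/mol comes to -0.2 kcal/mol, which leaves 0.3 kcal/mol to the computed -0.5 kcal/mol, inside the class's margin of 0.4 kcal/mol; here the class's rule comes nearer.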